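`C[N-:4][N+:5]#[C:2]C(F)(F)F.C[C:8]#[C:6]c1ccoc1`

Five atoms make up the ring in which the bonds change: C2, N5, N4, C6 and C8. I write the reaction down for the 3-furyl member: `C[N-:4][N+:5]#[C:2]C(F)(F)F.C[C:8]#[C:6]c1ccoc1>>C[n:4]1[n:5][c:2](C(F)(F)F)[c:8](C)[c:6]1-c1ccoc1`. Now I read it atom by atom. One partner is `C[N-:4][N+:5]#[C:2]C(F)(F)F`. It has a methyl group on N4, a trifluoromethyl group on C2, and N5 between those two atoms. The other partner is the alkyne `C[C:8]#[C:6]c1ccoc1`. Its C8 bears a methyl group and its C6 bears the 3-furyl group.

Which atom meets which? The labels tell me. C8 meets C2, and C6 meets N4. Two bonds form: C2-C8 and N4-C6. Those two new bonds close the ring. The product is `C[c:8]1[c:2](C(F)(F)F)[n:5][n:4](C)[c:6]1-c1ccoc1`. I check its neighbours. The group on C6 stands next to N4, which keeps its methyl group. The methyl group on C8 stands next to C2, which keeps its trifluoromethyl group.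

All four members share this step and this ring. The partner with the trifluoromethyl group is the same in each of them. The methyl group on C8 is the same too. Only the group on C6 changes. It is bonded directly to a reacting atom, so I look at that group closely.

I lay out the alkynes. The 3-furyl member I already have. The acetoxymethyl member uses `CC#CCOC(C)=O`. The pentafluorophenyl member uses `CC#Cc1c(F)c(F)c(F)c(F)c1F`. The (methoxycarbonyl)methyl member uses `CC#CCC(=O)OC`.

I sort them by the atom attached to C6. In the 3-furyl and pentafluorophenyl members, that atom is a ring carbon. The 3-furyl ring has five members, one of them oxygen. The pentafluorophenyl ring has six carbons, five of them bearing fluorine. In the acetoxymethyl and (methoxycarbonyl)methyl members, that atom is a methylene carbon, and an ester group hangs from it. The acetoxymethyl group joins the methylene to the ester through oxygen. The (methoxycarbonyl)methyl group joins it through the carbonyl carbon. That gives me two pairs: a ring pair and a methylene pair.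

Now my questions. How high is the barrier in each member? What else changes from member to member along with it? How far has the path come at the transition state?

I start with the energies, and I fix their basis. The level here is ωB97M-V/def2-TZVP//B3LYP-D3(BJ)/def2-SVP in the gas phase and the kind of energy electronic energy, save where another is named; a barrier is measured from the complex of the two partners.

I compare one member of each pair, then the other two. The barrier in electronic energy above the complex of the two partners at ωB97M-V/def2-TZVP//B3LYP-D3(BJ)/def2-SVP in the gas phase for the 3-furyl member, 14.2 kcal/mol, and that for the acetoxymethyl member, 13.8 kcal/mol, are about the same. Now the remaining two. The barrier in electronic energy above the complex of the two partners at ωB97M-V/def2-TZVP//B3LYP-D3(BJ)/def2-SVP in the gas phase for the pentafluorophenyl member, 12.9 kcal/mol, is lower than that for the (methoxycarbonyl)methyl member, 14.5 kcal/mol. Over all four members I note a range of 1.6 kcal/mol between the lowest and the highest value of the barrier in electronic energy above the complex of the two partners at ωB97M-V/def2-TZVP//B3LYP-D3(BJ)/def2-SVP in the gas phase in the series.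

One quantity at a time now. How much energy separates the two ends of the path in each member? In rising order of the reaction energy in electronic energy between the minima at the two ends of the path at ωB97M-V/def2-TZVP//B3LYP-D3(BJ)/def2-SVP in the gas phase: the acetoxymethyl member, -113.2 kcal/mol; the (methoxycarbonyl)methyl member, -111.1 kcal/mol, and the pentafluorophenyl member, -110.7 kcal/mol, and the 3-furyl member, -110.3 kcal/mol, about the same.

Next I go to the transition state itself. I settle what the words for charge and progress mean. Bond orders are Wiberg bond orders in the IAO basis and charges are IAO charges, at B3LYP-D3(BJ)/def2-SVP. Where on the path does the saddle point lie? The transition state is early in all four members.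

How far apart are the atoms of the two new bonds? I take the ring pair. Its optimised structures have C2-C8 at 2.32 Å and N4-C6 at 2.51 Å at the transition state of the 3-furyl member, and then C2-C8 at 2.28 Å and N4-C6 at 2.54 Å at the transition state of the pentafluorophenyl member. Has one of the two bonds come further in the 3-furyl member? At the transition state of the 3-furyl member, C2-C8 and N4-C6 are about equally far along.

I turn to the methylene pair. Here the optimised structures have C2-C8 at 2.30 Å and N4-C6 at 2.50 Å at the transition state of the acetoxymethyl member, and then C2-C8 at 2.30 Å and N4-C6 at 2.51 Å at the transition state of the (methoxycarbonyl)methyl member. The same question goes to both of these members. C2-C8 and N4-C6 are about equally far along at the transition state of the acetoxymethyl member, and C2-C8 and N4-C6 are about equally far along at the transition state of the (methoxycarbonyl)methyl member.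

The last quantity is charge, and I begin with the alkyne carbon that bears the methyl group in every member. What charge does C8 carry at the transition state? In rising order of the charge on C8 at the transition state: the (methoxycarbonyl)methyl member, -0.05 e, and the 3-furyl member, -0.04 e, and the acetoxymethyl member, -0.03 e, about the same; the pentafluorophenyl member, 0.00 e.

I move to the neighbouring alkyne carbon, where the group varies. What charge does C6 carry? For the ring pair I find -0.06 e on C6 at the transition state of the 3-furyl member and -0.07 e on C6 at the transition state of the pentafluorophenyl member. For the methylene pair I find -0.07 e on C6 at the transition state of the acetoxymethyl member and -0.04 e on C6 at the transition state of the (methoxycarbonyl)methyl member.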